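Start with what sits on the reacting atoms in `C/[N+:7]([CH2-:1])=[CH:2]/[C:3](C)=[O:6].CO[C:10]#[C:8]C>>CO[C:10]1=[C:8](C)[CH2:1][N:7](C)[C@@H:2]1[C:3](C)=[O:6]`. What do you see? In the first molecule, N7 carries a methyl group and the positive formal charge. Its neighbour C1 is a methylene end with the negative formal charge, and its other neighbour C2 carries the acetyl group, made up of C3, O6 and a methyl group. In the second molecule, C10 carries the methoxy group and C8 carries a methyl group.

As drawn, from left to right, this step is a 1,3-dipolar cycloaddition of an azomethine ylide to an alkyne.

Which bonds are new? C2-C10 forms and C1-C8 forms. The product holds a five-membered ring.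

How high should the barrier be? The forecaster pictured an acceptor-stabilised ylide meeting a donor-substituted alkyne. It judged that electronic match to be moderate. It expected the methyl group on C8 and the methoxy group on C10 to add resistance. And what about the energy released? The forecaster reasoned that two strong carbon-carbon single bonds would replace one pi bond of the alkyne and the delocalised system of a reactive ylide. It thought the methoxy group should stabilise the remaining double bond of the product.

Now for the energies. The setting, unless another is named: electronic energy, ωB97M-V/def2-TZVP//B3LYP-D3(BJ)/def2-SVP, the gas phase, with a barrier measured from the separated molecules. The calculation finds a 6.8 kcal/mol barrier above the separated molecules, in electronic energy at ωB97M-V/def2-TZVP//B3LYP-D3(BJ)/def2-SVP in the gas phase. The blind forecast of 13.0 kcal/mol for the barrier in electronic energy above the separated molecules at ωB97M-V/def2-TZVP//B3LYP-D3(BJ)/def2-SVP in the gas phase came out 6.2 kcal/mol too high.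

Is that the barrier you should quote? That depends on the kind of energy. Put in the zero-point energy and you have a 7.8 kcal/mol barrier above the separated molecules, in electronic energy with zero-point energy at ωB97M-V/def2-TZVP//B3LYP-D3(BJ)/def2-SVP in the gas phase. Enthalpy comes next, with a 7.3 kcal/mol barrier above the separated molecules, in enthalpy at ωB97M-V/def2-TZVP//B3LYP-D3(BJ)/def2-SVP in the gas phase. Going from electronic energy to enthalpy at B3LYP-D3(BJ)/def2-SVP in the gas phase moves the barrier, counted from the separated molecules, by 0.5 kcal/mol: the two values count as about the same.

What enters a rate constant is the cost of reaching the saddle point with heat and disorder both counted. Here the harmonic treatment gives a 21.5 kcal/mol barrier above the separated molecules, in free energy (harmonic, 1 atm) at ωB97M-V/def2-TZVP//B3LYP-D3(BJ)/def2-SVP in the gas phase. Going from electronic energy to free energy (harmonic, 1 atm) at B3LYP-D3(BJ)/def2-SVP in the gas phase raises the barrier, counted from the separated molecules, by 14.7 kcal/mol. Swap in the low-mode treatment and you reach a 21.5 kcal/mol barrier above the separated molecules, in free energy (low modes after Grimme, 1 atm) at ωB97M-V/def2-TZVP//B3LYP-D3(BJ)/def2-SVP in the gas phase. Move to the other standard state and you find a 19.6 kcal/mol barrier above the separated molecules, in free energy (harmonic, 1 M) at ωB97M-V/def2-TZVP//B3LYP-D3(BJ)/def2-SVP in the gas phase. Its low-mode counterpart is a 19.6 kcal/mol barrier above the separated molecules, in free energy (low modes after Grimme, 1 M) at ωB97M-V/def2-TZVP//B3LYP-D3(BJ)/def2-SVP in the gas phase.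

Where does the step lead? The step shows a reaction energy that comes to -79.1 kcal/mol between the separate, relaxed molecules of the two sides, in electronic energy at ωB97M-V/def2-TZVP//B3LYP-D3(BJ)/def2-SVP in the gas phase. The blind forecast of -58.0 kcal/mol for the reaction energy in electronic energy between the separate, relaxed molecules of the two sides at ωB97M-V/def2-TZVP//B3LYP-D3(BJ)/def2-SVP in the gas phase came out 21.1 kcal/mol too high. The path ends with a reaction energy that comes to -67.8 kcal/mol between the minima at the two ends of the path, in electronic energy at ωB97M-V/def2-TZVP//B3LYP-D3(BJ)/def2-SVP in the gas phase. The same path shows a reaction energy that comes to -62.0 kcal/mol between the minima at the two ends of the path, in electronic energy at B3LYP-D3(BJ)/def2-SVP in the gas phase.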